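Start with the groups at the reacting atoms, in the reaction as drawn: `CC(=O)[N-:9][N+:4](C)=[CH2:5].CCO[C:7]#[CH:8]>>CCO[C:7]1=[CH:8][N:9](C(C)=O)[N:4](C)[CH2:5]1`. The step drawn here, read from left to right, is a 1,3-dipolar cycloaddition of an azomethine imine to an alkyne. What do you see on `[CH2:5]=[N+:4](C)[N-:9]C(C)=O`? N9 carries an acetyl group and the negative charge, while N4 carries a methyl group and the positive charge and is double-bonded to C5, a methylene end. And what about the partner, `[CH:8]#[C:7]OCC`? You have a terminal alkyne here: C7 carries an ethoxy group through its oxygen, and C8 carries one hydrogen. On the right you find one molecule, `CCO[C:7]1=[CH:8][N:9](C(C)=O)[N:4](C)[CH2:5]1`, with a five-membered ring of three carbons and two nitrogens. Which bonds are new? C5-C7 forms, joining the methylene carbon to the carbon with the ethoxy group, and N9-C8 forms, joining the nitrogen with the acetyl group to the carbon with the hydrogen. Which bonds are gone? What you lose is multiple bonding: C5-N4 drops to a single bond, and C7-C8, triple on the left, is double on the right. And the charges? The right side shows no formal charge on N4 or N9. Only the level of the energy changes: the geometries are those of B3LYP-D3(BJ)/def2-SVP; electronic energies in the gas phase are used throughout; reaction energies are differences between the separate, relaxed molecules of the two sides. The reaction energy of this step is -64.6 kcal/mol at B3LYP/def2-SVP, -71.2 kcal/mol at B3LYP-D3(BJ)/def2-SVP; that is a shift of -6.6 kcal/mol. Among the 137 steps counted for this class, shifts run from -9.4 kcal/mol to -6.8 kcal/mol in eight cases of ten, with a median of -7.9 kcal/mol; this step, one of those counted, lies over that span. For a further step in this class, the class's rule gives its reaction energy at B3LYP-D3(BJ)/def2-SVP as the one at B3LYP/def2-SVP less 7.9 kcal/mol, usually to within 1.5 kcal/mol, as far as that span reaches from the median; the margin tells how well the one level can stand in for the other in this class, not how accurate either is. This step by the rule: -64.6 kcal/mol less 7.9 kcal/mol comes to -72.5 kcal/mol, where B3LYP-D3(BJ)/def2-SVP gives -71.2 kcal/mol, 1.3 kcal/mol away, inside the margin; a step beyond the span's end nearer the median can still lie inside the margin, which is the span's longer side.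

How often such an estimate holds was counted on some computed cases of the class; for further cases it may hold less often.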